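The reaction as drawn is `CCOC(=O)/[C:4]([CH3:9])=[CH:6]/[CH:3]=[N:8]/C>>CCOC(=O)[C:4](=[CH2:9])/[CH:6]=[CH:3]\[NH:8]C`. In the reactant, C4 carries the ethyl ester group and the methyl carbon C9, and a double bond joins C4 to C6; C6 and C3 each bear one hydrogen, C3 is double-bonded to N8, and N8 carries a methyl group. As drawn, from left to right, this step is a [1,5] sigmatropic shift of hydrogen from a methyl group, cis to the imine carbon and facing the lone pair of nitrogen, to the nitrogen of a 1-azadiene, giving a dienamine. The ester group therefore stands on the second atom of the five-atom chain from C9 to N8, and the methyl group on N8 sits at the far end of that chain. H9 passes from one end of the chain to the other: the H9-C9 bond breaks and the H9-N8 bond forms in the same step. C9-C4 rises to a double bond, which leaves C9 as a terminal methylene group on C4, and C4-C6 drops to a single bond. C6-C3 rises to a double bond, drawn with C4 and N8 cis across it. C3-N8 drops to a single bond, and N8 now bears the former H9 beside its methyl group. Barriers from the reactant at its lowest located minimum, in electronic energy, in the gas phase, on geometries optimised at B3LYP-D3(BJ)/def2-SVP. Between B3LYP-D3(BJ)/def2-SVP and B3LYP-D3(BJ)/def2-TZVP this step's barrier moves by +1.2 kcal/mol: from 26.5 kcal/mol to 27.7 kcal/mol. The moves of 193 steps computed alike in its class have the median +1.8 kcal/mol; between +1.5 kcal/mol and +2.7 kcal/mol fall eight of ten moves: this step lies under the lower end of that span. What to allow for on a next step of this class computed alike: 0.9 kcal/mol around the barrier at B3LYP-D3(BJ)/def2-SVP with the class's median added, as in eight of ten or more of these steps. Left as they are, this step's two barriers are 1.2 kcal/mol apart; the sum with the median is 28.3 kcal/mol, 0.6 kcal/mol the distance left: within the allowance; that allowance is the span's longer side from the median: a step can lie beyond the end nearer the median and within the allowance. This step is one of the 193 steps counted.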